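`COC(OC)[CH2:8][C:3](C)(C)[S@:6](C)=[O:4]`

A: H8-O4 has to form, and H8-C8 and C3-S6 have to break. As drawn, the reaction is `COC(OC)[CH2:8][C:3](C)(C)[S@:6](C)=[O:4]>>COC(OC)[CH:8]=[C:3](C)C.C[S:6][OH:4]`.

B: Take me through the left side. Which atoms carry what?

A: S6 is bonded to O4, to a methyl group and to C3. C3 carries two further methyl groups and C8. C8 holds H8 and joins C3 to the carbon with the two methoxy groups.

B: And the right side?

A: Two molecules stand there. One is `COC([CH:8]=[C:3](C)C)OC`, with a double bond between C8 and C3 and the two methoxy groups still in place. The other is `C[S:6][OH:4]`, in which S6 keeps its methyl group and O4, and O4 now holds the former H8.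

B: So H8 leaves C8 for O4, C3 parts from S6, S6-O4 drops from a double to a single bond, and C8-C3 gains double-bond character. What is this step called?

A: The step drawn here, read from left to right, is a sulfoxide syn elimination.

B: Which atoms do we follow along the path?

A: H8, with its two partners C8 and O4, and then S6 and C3. The bonds to follow are H8-C8, H8-O4 and C3-S6. By bond order is meant the Wiberg bond order in the IAO basis, by charge the IAO charge. Unless the sentence names something else, read every energy as electronic energy at B3LYP-D3(BJ)/def2-SVP in the gas phase and every barrier as measured from the minimum at the reactant end of the path.

B: Where does the transition state lie?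

A: The transition state comes at 50% of the stretch of the path in which the bonds change.

B: What do H8-O4, H8-C8 and C3-S6 look like at that point?

A: 50% into the stretch of the path in which the bonds change, the electronic energy at B3LYP-D3(BJ)/def2-SVP in the gas phase stands at 21.1 kcal/mol above the minimum at the reactant end of the path; H8-O4 is 1.27 Å long (bond order 0.41), H8-C8 is 1.34 Å long (0.47), C3-S6 is 2.50 Å long (0.35).

B: How high is that barrier?

A: The calculation gives a 21.1 kcal/mol barrier at B3LYP-D3(BJ)/def2-SVP in the gas phase, in electronic energy, above the minimum at the reactant end of the path. Beside it stands a 32.7 kcal/mol barrier at ωB97M-V/def2-TZVP//B3LYP-D3(BJ)/def2-SVP in the gas phase, in electronic energy, above the minimum at the reactant end of the path.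

B: Do H8-C8 and H8-O4 change together, or one after the other?

A: Along the path H8-C8 and H8-O4 change together.

B: Which of the two has come further at the transition state?

A: At the transition state, H8-C8 and H8-O4 are about equally far along.

B: Where does C3-S6 reach half of its change?

A: C3-S6 reaches half of its change at 48% of the stretch of the path in which the bonds change. Along the path the bonds change in one stage.

B: And what of O4, H8 and S6 at the end of the stretch?

A: 100% into the stretch of the path in which the bonds change, the electronic energy at B3LYP-D3(BJ)/def2-SVP in the gas phase stands at 6.6 kcal/mol above the minimum at the reactant end of the path; H8-O4 is 0.99 Å long (bond order 0.79), H8-C8 is 1.93 Å long (0.07), C3-S6 is 2.93 Å long (0.05). The path goes on beyond the point at 100% of that stretch: the energy there is still 5.8 kcal/mol above the minimum at the product end of the path. The calculation finds a 0.8 kcal/mol reaction energy at B3LYP-D3(BJ)/def2-SVP in the gas phase, in electronic energy, between the minima at the two ends of the path. A basis as small as def2-SVP describes oxidised sulfur poorly. On the same geometries the more reliable ωB97M-V/def2-TZVP gives this step a reaction energy of +9.2 kcal/mol.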